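`O=C(C(F)(F)F)[C@@H:5]1[CH2:2][C@@H:9]2[CH:10]=[CH:1][C@H:3]1[CH:11]=[CH:8]2>>O=C(C(F)(F)F)[CH:5]=[CH2:2].[cH:9]1[cH:10][cH:1][cH:3][cH:11][cH:8]1`

`F[C@@H:5]1[CH2:2][C@H:9]2[CH:10]=[CH:1][C@@H:3]1[CH:11]=[CH:8]2>>F[CH:5]=[CH2:2].[cH:9]1[cH:10][cH:1][cH:3][cH:11][cH:8]1`

The two reactions drawn here belong to one class: read from left to right, each is a retro-Diels-Alder loss of an alkene from a bicyclooctadiene to an arene.

The single change between the two structures is the group on C5: the trifluoroacetyl member carries a trifluoroacetyl group there, the fluoro member a fluorine atom. Each reactant has the same bicyclic carbon skeleton, in which three two-carbon bridges link the bridgehead carbons C9 and C3. One bridge is saturated, with the methylene carbon C2 bonded to C9 and C5 bonded to C3. The other two bridges, C10-C1 and C11-C8, are each drawn with a double bond. In both members, the bonds C9-C2 and C3-C5 break, and no bond forms between atoms that were apart. C5-C2 rises to a double bond as the saturated bridge leaves. The group therefore stands directly on a reacting atom: C5 is an end of the breaking bond C3-C5 and an end of the new double bond. In the trifluoroacetyl member, the carbonyl carbon is bonded to C5 and bears the trifluoromethyl group; in the fluoro member, fluorine is bonded to C5 itself. C2 bears two hydrogens. The ring C9, C10, C1, C3, C11, C8 remains and is benzene in the products of both members. The second product is the alkene from C5 and C2: a trifluoroacetyl-substituted alkene in the trifluoroacetyl member, fluoroethene in the fluoro member.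

Which barrier is the lower is said only for gaps over 1.0 kcal/mol; either member's barrier starts from the reactant at its lowest located minimum; no structure is optimised anew for the other kind of energy: geometries and harmonic frequencies are those of B3LYP-D3(BJ)/def2-SVP; the barriers are given at B3LYP-D3(BJ)/def2-SVP, in the gas phase, all of them; a free energy here means 298.15 K and an ideal gas at 1 atm for every molecule. For the trifluoroacetyl member the barrier in electronic energy is 18.2 kcal/mol, for the fluoro member it is 31.6 kcal/mol: the two lie 13.4 kcal/mol apart, and the trifluoroacetyl member has the lower barrier. In free energy, the trifluoroacetyl member has a barrier of 16.0 kcal/mol and the fluoro member one of 28.6 kcal/mol; the gap is 12.6 kcal/mol, and the lower barrier is the trifluoroacetyl member's. The change from electronic energy to free energy moves the trifluoroacetyl member's barrier by -2.2 kcal/mol and the fluoro member's by -3.0 kcal/mol: the gap (the fluoro member's barrier less the trifluoroacetyl member's) goes from +13.4 kcal/mol to +12.6 kcal/mol and so moves by 0.8 kcal/mol. Among 130 counted pairs that 110 reactions of the class form, the median size of a barrier's move is 2.9 kcal/mol, that of a gap's move 0.2 kcal/mol; 0.6 kcal/mol or less is the move of eight gaps in ten; taken over the 61 pairs whose gap is called in electronic energy: the same order in free energy in 60, the other order in none, too close to call in 1; the class's count takes in this pair too. When a further pair of the class is taken up, take the gap in electronic energy as the estimate of the gap in free energy, usually to within 0.6 kcal/mol; against a gap's 0.2 kcal/mol, a barrier's own median move is 2.9 kcal/mol: twice as much or more; none of these numbers says how accurate the harmonic treatment is. This pair's own move of the gap, 0.8 kcal/mol, lies beyond the 0.6 kcal/mol that covers eight cases of ten; and the order stands: the lower barrier is the trifluoroacetyl member's in electronic energy and in free energy.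

How often such an estimate holds was counted on some computed cases of the class; for further cases it may hold less often.

On the same geometries the more reliable ωB97M-V/def2-TZVP gives electronic barriers of 26.8 kcal/mol for the trifluoroacetyl member and 39.0 kcal/mol for the fluoro member.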